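Bonds to track in `C[C:7]#[C:4]C.CCC[S:6][OH:9]>>CCC[S@:6](/[C:4](C)=[CH:7]/C)=[O:9]`: C4-S6 forms, C7-H9 forms, O9-H9 breaks. H9 leaves O9 and ends on C7, while S6 ends on C4, the other carbon of the alkyne. Each of these two carbons keeps its methyl group throughout. C7-C4 is drawn triple on the left and double on the right. The sulfur-oxygen bond is drawn single on the left and double on the right, and the propyl chain stays on S6 as a spectator.

The step drawn here, read from left to right, is a syn addition of a sulfenic acid to an alkyne over five centres, giving the vinyl sulfoxide.

Two molecules go in and one comes out. How high does the saddle point stand above the two separated molecules? Which way does that number go with each new kind of energy, and by how much? And where does the path end relative to its start?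

Convention for these notes: the setting, unless another is named: electronic energy, ωB97M-V/def2-TZVP//B3LYP-D3(BJ)/def2-SVP, the gas phase, with a barrier measured from the separated molecules. Start with the bare number: the saddle point carries a 17.0 kcal/mol barrier in electronic energy above the separated molecules at ωB97M-V/def2-TZVP//B3LYP-D3(BJ)/def2-SVP in the gas phase.

Zero-point energy is the vibrational energy a molecule keeps in its lowest vibrational state, present even at absolute zero. Put that in, and going from electronic energy to electronic energy with zero-point energy at B3LYP-D3(BJ)/def2-SVP in the gas phase lowers the barrier, counted from the separated molecules, by 1.4 kcal/mol. The step then carries a 15.6 kcal/mol barrier in electronic energy with zero-point energy above the separated molecules at ωB97M-V/def2-TZVP//B3LYP-D3(BJ)/def2-SVP in the gas phase.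

Enthalpy comes next: going from electronic energy to enthalpy at B3LYP-D3(BJ)/def2-SVP in the gas phase lowers the barrier, counted from the separated molecules, by 2.1 kcal/mol. The saddle point now has a 14.9 kcal/mol barrier in enthalpy above the separated molecules at ωB97M-V/def2-TZVP//B3LYP-D3(BJ)/def2-SVP in the gas phase.

Now free energy: going from electronic energy to free energy (harmonic, 1 atm) at B3LYP-D3(BJ)/def2-SVP in the gas phase raises the barrier, counted from the separated molecules, by 10.8 kcal/mol. The same saddle point stands at a 27.8 kcal/mol barrier in free energy (harmonic, 1 atm) above the separated molecules at ωB97M-V/def2-TZVP//B3LYP-D3(BJ)/def2-SVP in the gas phase.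

The treatment of low modes is the next thing to write down, and the step has a 27.7 kcal/mol barrier in free energy (low modes after Grimme, 1 atm) above the separated molecules at ωB97M-V/def2-TZVP//B3LYP-D3(BJ)/def2-SVP in the gas phase.

Last comes the standard state, with a 25.9 kcal/mol barrier in free energy (harmonic, 1 M) above the separated molecules at ωB97M-V/def2-TZVP//B3LYP-D3(BJ)/def2-SVP in the gas phase. The Grimme treatment on that state gives a 25.8 kcal/mol barrier in free energy (low modes after Grimme, 1 M) above the separated molecules at ωB97M-V/def2-TZVP//B3LYP-D3(BJ)/def2-SVP in the gas phase.

Now where the step leads. The path closes with a reaction energy that comes to -12.6 kcal/mol in electronic energy between the minima at the two ends of the path at B3LYP-D3(BJ)/def2-SVP in the gas phase. The same two minima show a reaction energy that comes to -20.2 kcal/mol in electronic energy between the minima at the two ends of the path at ωB97M-V/def2-TZVP//B3LYP-D3(BJ)/def2-SVP in the gas phase.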